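The forecaster's first thought on seeing `COC(=O)C[N+:7](=[CH2:2])[O-:9].N#CC[C:3]#[CH:1]>>COC(=O)C[N:7]1[CH2:2][C:3](CC#N)=[CH:1][O:9]1` concerned the nitrone carbon C2. It reasoned that an unsubstituted C2 would be electronically plain. As drawn, from left to right, this step is a 1,3-dipolar cycloaddition of a nitrone to an alkyne. Partner A is `[CH2:2]=[N+:7]([O-:9])CC(=O)OC`, which bears C2, N7 and O9, and partner B is `[CH:1]#[C:3]CC#N`, which bears C1 and C3. In partner A, N7 carries O9, C2 and a methylene, and that methylene is joined to the ester group. In partner B, C1 is the terminal alkyne carbon and C3 carries the cyanomethyl group. Two bonds form, C2-C3 and O9-C1. C2-N7 drops to a single bond, and C3-C1 ends as a double bond. The product is a five-membered ring with N7 and O9 side by side.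

The forecaster reasoned that the ester group would only mildly lower the electron density of partner A. It thought that the methylene would insulate C3 from the pull of the cyano group. It concluded that partner B should be close to neutral, only slightly electron-poor. With that pairing the forecaster expected a modest frontier interaction. It expected the two forming bonds to develop in a fairly balanced way. From that balance the forecaster guessed a length for C2-C3 and a length for O9-C1 at the transition state. On the energy side, the forecaster reasoned that the linear triple bond would have to bend on the way up. It reasoned as well that the partners would lose freedom of motion on approach, and that this would push the barrier upward from the complex. The forecaster pictured a transition state neither very early nor late, essentially central.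

A synthetic chemist reads a result like this by asking three plain things: how the bonds look at the top, what the climb costs, and how far along the structure sits. I take them in that order, once the shape of the path is clear. The path runs in one stage, and the saddle point has a single imaginary frequency of 404i cm-1. Within that mode, C2-C3 makes up 63% of the stretching of the two forming bonds in the imaginary mode, and O9-C1 makes up 37% of the stretching of the two forming bonds in the imaginary mode.

Next come the two new bonds, one at a time, starting with the carbon-carbon one. The optimised structure has C2-C3 measuring 2.24 Å at the transition state. The forecast of 2.20 Å for C2-C3 was 0.04 Å too short, which counts as a hit. On the oxygen side the structure has O9-C1 measuring 2.12 Å. The forecast of 2.32 Å for O9-C1 was 0.20 Å too long. The closed ring has C2-C3 measuring 1.51 Å at the product end of the path and O9-C1 measuring 1.36 Å.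

What a chemist planning this reaction wants next is the cost of reaching that structure. Unless something else is named, barriers are counted from the complex of the two partners and given in electronic energy, in the gas phase, at ωB97M-V/def2-TZVP//B3LYP-D3(BJ)/def2-SVP. For this step the calculation gives a 17.0 kcal/mol barrier in electronic energy above the complex of the two partners at ωB97M-V/def2-TZVP//B3LYP-D3(BJ)/def2-SVP in the gas phase. The blind forecast of 18.0 kcal/mol for the barrier in electronic energy above the complex of the two partners at ωB97M-V/def2-TZVP//B3LYP-D3(BJ)/def2-SVP in the gas phase was 1.0 kcal/mol too high, which counts as a hit. Beyond the saddle point the path ends in the ring, with a reaction energy that comes to -49.0 kcal/mol in electronic energy between the minima at the two ends of the path at ωB97M-V/def2-TZVP//B3LYP-D3(BJ)/def2-SVP in the gas phase.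

A look at the orbitals of the two partners comes next. Partner A has the HOMO of partner A at -6.3 eV at B3LYP-D3(BJ)/def2-SVP and the LUMO of partner A at -0.9 eV at B3LYP-D3(BJ)/def2-SVP. Partner B has the HOMO of partner B at -8.1 eV at B3LYP-D3(BJ)/def2-SVP and the LUMO of partner B at 0.0 eV at B3LYP-D3(BJ)/def2-SVP. The gap from the HOMO of partner B to the LUMO of partner A at B3LYP-D3(BJ)/def2-SVP, 7.2 eV, is larger than the gap from the HOMO of partner A to the LUMO of partner B at B3LYP-D3(BJ)/def2-SVP, 6.3 eV.

Two more measures serve the remaining question, the look of the transition state. By bond order is meant the Wiberg bond order in the IAO basis, by charge the IAO charge, at B3LYP-D3(BJ)/def2-SVP. The charge runs from -0.50 e on O9 at the reactant end of the path to -0.41 e on O9 at the transition state. Likewise it runs from -0.25 e on C2 at the reactant end of the path to -0.20 e on C2 at the transition state. Partner A has given up 0.05 e of charge at the transition state, and partner B has taken up 0.05 e of charge at the transition state. In the forming ring, the structure shows a bond order of 0.31 for C2-C3 at the transition state and a bond order of 0.31 for O9-C1. The bonds that the partners brought along stand at a bond order of 1.41 for C2-N7, a bond order of 2.51 for C3-C1 and a bond order of 1.24 for N7-O9. C2-C3 stands at 31% of its change in bond order, and O9-C1 stands at 28% of its change in bond order. On average the two forming bonds stand at 30% of their change in bond order. The blind forecast that the transition state would be central does not hold: this is an early transition state.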